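I start with the ring of reacting atoms in `Cl[C:3]1=[CH:6]C[CH:8]=[CH:9]1.N#Cc1cccc([CH:2]=[O:4])c1>>N#Cc1cccc([C@H:2]2[C@H:6]3C[C@H:8]([CH:9]=[C:3]3Cl)[O:4]2)c1`. At the saddle point that ring holds six atoms, C6, C3, C9, C8, O4 and C2, and the shape is exo. The step drawn here, read from left to right, is a hetero-Diels-Alder reaction of a diene with a heterodienophile. I read the two sides of the drawing. C6-C2 is a new bond. C8-O4 is a new bond. So two bonds form, and they join the two molecules. C2-O4 drops to a single bond. C6-C3 drops to a single bond, and so does C9-C8. C3-C9 rises to a double bond. The chlorine stays on C3, and the aryl ring with its cyano group stays on C2.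

Now the structures are settled, and I fix the geometry. The saddle point and the minima on both sides were optimised at B3LYP-D3(BJ)/def2-SVP. Each other level is a single point on those structures. Three questions stay open. How high is the barrier at each level? What reaction energy does each level give? How far does each barrier lie from the one at the geometry's own level?

The setting, unless another is named: electronic energy, B3LYP-D3(BJ)/def2-SVP, the gas phase, with a barrier measured from the separated molecules. I begin the climb with a barrier of 15.3 kcal/mol at B3LYP-D3(BJ)/def2-SVP in the gas phase, in electronic energy, above the separated molecules. The next single point brings a barrier of 19.1 kcal/mol at B3LYP-D3(BJ)/def2-TZVP//B3LYP-D3(BJ)/def2-SVP in the gas phase, in electronic energy, above the separated molecules. I turn to another functional and note a barrier of 11.9 kcal/mol at PBE0-D3(BJ)/def2-SVP//B3LYP-D3(BJ)/def2-SVP in the gas phase, in electronic energy, above the separated molecules. Then the calculation offers a barrier of 19.6 kcal/mol at M06-2X/def2-TZVP//B3LYP-D3(BJ)/def2-SVP in the gas phase, in electronic energy, above the separated molecules. Two entries remain for me, and one is a barrier of 19.5 kcal/mol at ωB97X-D/6-311+G(d,p)//B3LYP-D3(BJ)/def2-SVP in the gas phase, in electronic energy, above the separated molecules. The other is a barrier of 21.0 kcal/mol at ωB97X-D/def2-TZVP//B3LYP-D3(BJ)/def2-SVP in the gas phase, in electronic energy, above the separated molecules.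

Now the two ends of the path, taken in the same order of levels. I set the product `N#Cc1cccc([C@@H]2O[C@H]3C=C(Cl)[C@@H]2C3)c1` against `ClC1=CCC=C1` and `N#Cc1cccc(C=O)c1`. My starting entry is a -8.3 kcal/mol reaction energy at B3LYP-D3(BJ)/def2-SVP in the gas phase, in electronic energy, between the separate, relaxed molecules of the two sides. Next stands a -2.5 kcal/mol reaction energy at B3LYP-D3(BJ)/def2-TZVP//B3LYP-D3(BJ)/def2-SVP in the gas phase, in electronic energy, between the separate, relaxed molecules of the two sides. After that I write down a -17.1 kcal/mol reaction energy at PBE0-D3(BJ)/def2-SVP//B3LYP-D3(BJ)/def2-SVP in the gas phase, in electronic energy, between the separate, relaxed molecules of the two sides. Then comes a -10.1 kcal/mol reaction energy at M06-2X/def2-TZVP//B3LYP-D3(BJ)/def2-SVP in the gas phase, in electronic energy, between the separate, relaxed molecules of the two sides. I add a -9.7 kcal/mol reaction energy at ωB97X-D/6-311+G(d,p)//B3LYP-D3(BJ)/def2-SVP in the gas phase, in electronic energy, between the separate, relaxed molecules of the two sides. The list closes with a -8.5 kcal/mol reaction energy at ωB97X-D/def2-TZVP//B3LYP-D3(BJ)/def2-SVP in the gas phase, in electronic energy, between the separate, relaxed molecules of the two sides.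

Last question: the shifts of the barrier, one level at a time. With B3LYP-D3(BJ)/def2-SVP as the reference, B3LYP-D3(BJ)/def2-TZVP//B3LYP-D3(BJ)/def2-SVP gives a barrier, counted from the separated molecules, that is 3.8 kcal/mol higher, in electronic energy in the gas phase. I go on to the next level. With B3LYP-D3(BJ)/def2-SVP as the reference, PBE0-D3(BJ)/def2-SVP//B3LYP-D3(BJ)/def2-SVP gives a barrier, counted from the separated molecules, that is 3.4 kcal/mol lower, in electronic energy in the gas phase. Then the one after it. With B3LYP-D3(BJ)/def2-SVP as the reference, M06-2X/def2-TZVP//B3LYP-D3(BJ)/def2-SVP gives a barrier, counted from the separated molecules, that is 4.3 kcal/mol higher, in electronic energy in the gas phase. Two remain. With B3LYP-D3(BJ)/def2-SVP as the reference, ωB97X-D/6-311+G(d,p)//B3LYP-D3(BJ)/def2-SVP gives a barrier, counted from the separated molecules, that is 4.2 kcal/mol higher, in electronic energy in the gas phase. I finish the row here: with B3LYP-D3(BJ)/def2-SVP as the reference, ωB97X-D/def2-TZVP//B3LYP-D3(BJ)/def2-SVP gives a barrier, counted from the separated molecules, that is 5.7 kcal/mol higher, in electronic energy in the gas phase.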